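Exam question: in the reaction `c1(cc2nc(C[N:9]3CCCC3)[nH]c(c2s1)=O)-c1ccncc1.C(NC)(=O)[CH2:1][Cl:4]>>c1(c2c(nc([nH]1)C[N+:9]1([CH2:1]C(NC)=O)CCCC1)cc(-c1ccncc1)s2)=O.[Cl-:4]`, which bonds change, what does the transition state look like, and how large is the barrier?

N9 is a ring nitrogen with three carbon neighbours: two ring carbons and a methylene that links it to the fused ring system of the substrate. It bears no hydrogen. C1 is a methylene carbon bonded to Cl4 and to the carbonyl carbon of the amide group. In the product N9 has four carbon neighbours and a formal positive charge, and Cl4 stands alone as chloride. So N9-C1 forms and C1-Cl4 breaks. The drawing shows a displacement of halide from an alkyl halide by a tertiary amine.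

What lengths frame this change? The optimised structures have C1-Cl4 at 1.78 Å at the path's start and N9-C1 measuring 1.51 Å at the path's end. How long are the two bonds at the saddle point? The calculation places them at 1.99 Å for N9-C1 and 2.35 Å for C1-Cl4 at the saddle point. How far has each bond changed there? For this question, GFN2-xTB supplied both the charges and the Wiberg bond orders. The saddle point carries a bond order of 0.39 for N9-C1 at the saddle and a bond order of 0.47 for C1-Cl4. Which partner gives electrons? The substrate has given up charge at the saddle point, and the chloroacetamide has taken up charge at the saddle point.

What remains is the height of the barrier. A neural network potential named OrbMol v2 supplied geometries and energies. For the energy, barriers start from the two partners' complex, as gas-phase electronic energy, unless noted. The computation returns a barrier that comes to 33.8 kcal/mol. One initial conformer underlies the barrier. The potential was fitted to ωB97M-V/def2-TZVPD.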